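Two bonds have to be made in `COC(=O)[N-:1][N+:3](C)=[CH2:5].COC(=O)O[CH:9]=[CH2:4]>>COC(=O)O[C@@H:9]1[N:1](C(=O)OC)[N:3](C)[CH2:5][CH2:4]1`: C5-C4 and N1-C9. C5-N3 drops to a single bond, and C4-C9 drops to a single bond as well. The step drawn here, read from left to right, is a 1,3-dipolar cycloaddition of an azomethine imine to an alkene.

The dipole `COC(=O)[N-:1][N+:3](C)=[CH2:5]` is a chain of N1, N3 and C5. N1 bears the negative formal charge and a methoxycarbonyl group, N3 bears the positive formal charge and a methyl group, and C5 is a methylene end joined to N3 by the double bond. The alkene `COC(=O)O[CH:9]=[CH2:4]` has C9 and C4 as its reacting atoms: C9 carries the methoxycarbonyloxy group through oxygen, and C4 is the methylene end. In the drawn reaction C5 is joined to C4 and N1 to C9, so the two ends of the dipole close onto the two alkene carbons. The methyl group on N3 and both methoxycarbonyl units stay untouched in the drawing, and N1 stays bonded to N3.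

In the product `COC(=O)O[C@H:9]1[CH2:4][CH2:5][N:3](C)[N:1]1C(=O)OC`, C9 carries both N1 and the oxygen of the methoxycarbonyloxy group and is a stereocentre, while C4 and C5 are two adjacent methylene groups. The formal charges on N1 and N3 are gone there, and each of these nitrogen atoms has three single bonds. This product contains a five-membered ring with two adjacent nitrogen atoms. The transition state on this path has the exo shape, with the methoxycarbonyloxy group as the reference.

Unless the sentence names something else, read every energy as electronic energy at B3LYP-D3(BJ)/def2-SVP in the gas phase and every barrier as measured from the complex of the two partners. Bond orders are Wiberg bond orders in the IAO basis.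

The atoms to watch are C5 and C4, and N1 and C9, the two pairs that end up bonded. 2% into the stretch of the path in which the bonds change, the electronic energy at B3LYP-D3(BJ)/def2-SVP in the gas phase stands at 6.5 kcal/mol above the complex of the two partners; C5-C4 is 2.85 Å long (bond order 0.06), N1-C9 is 2.67 Å long (0.05).

Where does the transition state lie? 40% of the stretch of the path in which the bonds change lies before the transition state.

How high is this saddle point? The calculation gives an 11.7 kcal/mol barrier at B3LYP-D3(BJ)/def2-SVP in the gas phase, in electronic energy, above the complex of the two partners. Beside it stands a 14.8 kcal/mol barrier at ωB97M-V/def2-TZVP//B3LYP-D3(BJ)/def2-SVP in the gas phase, in electronic energy, above the complex of the two partners.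

How far have the two forming bonds come at the transition state? At the transition state the two forming bonds stand, on average, at 30% of their change in bond order; under 40% counts as early and over 60% as late, so it is early; the per cent of the stretch measures something else, the place on the way. The path has a single stage.

Where do C5-C4 and N1-C9 stand at the close of the stretch? 100% into the stretch of the path in which the bonds change, the electronic energy at B3LYP-D3(BJ)/def2-SVP in the gas phase stands at 28.1 kcal/mol below the complex of the two partners; C5-C4 is 1.54 Å long (bond order 0.98), N1-C9 is 1.58 Å long (0.90). The point at 100% of that stretch is not the path's end: its energy stands 12.3 kcal/mol above the minimum at the product end of the path. The path as a whole carries a reaction energy of -40.4 kcal/mol at B3LYP-D3(BJ)/def2-SVP in the gas phase, in electronic energy, between the minima at the two ends of the path.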